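Notes to self: one saddle point, several correct barriers, so keep track of which number is which. Start with the two molecules. In `C1COC([C:8]#[N+:4][S-:9])O1` the chain runs S9, N4, C8. S9 carries the formal negative charge, N4 carries the formal positive one, and N4 is triple-bonded to C8. The other substituent on C8 is a ring carbon with two oxygens attached. That ring has five atoms, two of them oxygen. In `FC(F)(F)[N:1]=[CH2:6]` N1 carries the trifluoromethyl group and is double-bonded to C6, a methylene end.

The step as drawn: `C1COC([C:8]#[N+:4][S-:9])O1.FC(F)(F)[N:1]=[CH2:6]>>FC(F)(F)[N:1]1[S:9][N:4]=[C:8](C2OCCO2)[CH2:6]1`. Two bonds form, C8-C6 and S9-N1. Note the pairing: the carbon end of the chain goes to the methylene carbon, and the sulfur end goes to the nitrogen bearing the trifluoromethyl group. C6-N1 drops to a single bond. C8-N4 is drawn triple on the left and double on the right. The new ring in `FC(F)(F)N1CC(C2OCCO2)=NS1` has five atoms.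

As drawn, from left to right, this step is a 1,3-dipolar cycloaddition of a nitrile sulfide to an imine. This way round is one of two ways in which these two partners could add; calculation alone does not settle which way such partners take in an experiment.

Open points for this saddle point. How high does it stand above the starting molecules? How far does that height move from one level of theory to the next, on identical structures? And where does the path end?

What follows is electronic energy at ωB97M-V/def2-TZVP on geometries from B3LYP-D3(BJ)/def2-SVP in the gas phase, with each barrier counted from the separated molecules, wherever nothing else is named. The calculation gives this step a barrier of 8.7 kcal/mol in electronic energy above the separated molecules at ωB97M-V/def2-TZVP//B3LYP-D3(BJ)/def2-SVP in the gas phase.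

On to the level of theory. Level after level on the same structures (the saddle point and the minima on both sides, from B3LYP-D3(BJ)/def2-SVP), the barrier in electronic energy above the separated molecules in the gas phase reads 2.3 kcal/mol at B3LYP-D3(BJ)/def2-SVP, 7.4 kcal/mol at M06-2X/6-31G(d), 5.4 kcal/mol at PBE0-D3(BJ)/def2-TZVP, 11.0 kcal/mol at ωB97X-D/def2-TZVP and 8.7 kcal/mol at ωB97M-V/def2-TZVP. Now each shift against the level that supplied the geometries. First, going from B3LYP-D3(BJ)/def2-SVP to M06-2X/6-31G(d)//B3LYP-D3(BJ)/def2-SVP, in electronic energy in the gas phase, raises the barrier, counted from the separated molecules, by 5.1 kcal/mol. Next, going from B3LYP-D3(BJ)/def2-SVP to PBE0-D3(BJ)/def2-TZVP//B3LYP-D3(BJ)/def2-SVP, in electronic energy in the gas phase, raises the barrier, counted from the separated molecules, by 3.1 kcal/mol. Finally, going from B3LYP-D3(BJ)/def2-SVP to ωB97X-D/def2-TZVP//B3LYP-D3(BJ)/def2-SVP, in electronic energy in the gas phase, raises the barrier, counted from the separated molecules, by 8.7 kcal/mol.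

Last question, the far end of the path. The calculation finds a reaction energy of -27.2 kcal/mol in electronic energy between the minima at the two ends of the path at B3LYP-D3(BJ)/def2-SVP in the gas phase. The same path has a reaction energy of -38.3 kcal/mol in electronic energy between the minima at the two ends of the path at ωB97M-V/def2-TZVP//B3LYP-D3(BJ)/def2-SVP in the gas phase.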